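At the reactant end of the path, before any bond has started to change, the molecule is a four-membered ring of one nitrogen and three carbons, with a phenyl group on one ring carbon and a furan ring on another. The step as drawn runs `c1ccc([C:5]2=[N:6][C@H:9](c3ccoc3)[CH2:1]2)cc1>>c1ccc([C:5](/[N:6]=[CH:9]\c2ccoc2)=[CH2:1])cc1`. As drawn, from left to right, this step is a four-electron ring opening of a 1-azetine.

Going round the ring of the reactant, the atoms stand in the sequence C5, N6, C9, C1, and back to C5. C5 and N6 are joined by the one double bond of the ring, and the phenyl group stands on C5. N6 carries no substituent. C9 is the stereocentre of the molecule as drawn; it carries a hydrogen and the furan ring, which is attached through a ring carbon that is not adjacent to the furan oxygen. C1 is a methylene group, with two hydrogens and no other substituent. The two substituted ring carbons are C5 and C9, both bonded to N6, and C1 is bonded to each of them.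

The product is an isomer of the reactant, with the same atoms in an open chain. Reading along that chain, C1 is a terminal methylene group doubly bonded to C5; C5 carries the phenyl group and is singly bonded to N6; N6 is doubly bonded to C9; and C9 carries its hydrogen and the furan ring.

Setting the two ends side by side, C1-C9 breaks, and no pair of atoms becomes newly bonded. C1-C5 rises to a double bond. N6-C9 rises to a double bond. C5-N6 drops to a single bond. The bonds that change are the ring bonds of the reactant, each of them. The phenyl group therefore stands on an atom shared by C1-C5 and C5-N6, and the furan ring stands on an atom shared by C1-C9 and N6-C9. Neither group has a bond of its own among the changes. The two drawn ends fix this list; the position of the saddle point between those ends is a matter for the calculation.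

How far a bond has come means the share that it has made of its change in Wiberg bond order between the path's two ends; energies are electronic, at B3LYP-D3(BJ)/def2-SVP, in the gas phase, counted from the minimum at the reactant end of the path. 34.3 kcal/mol up to the saddle point, -5.4 kcal/mol from end to end of the path. At the saddle point C1-C9 measures 2.16 Å (bond order 0.52). At the saddle point the breaking bond has come 48% of its way; its class, 284 steps computed alike, has a median of 46%, with eight of ten from 44% to 50%: this step lies inside that span. Of these steps the half with a reaction energy of -6.2 kcal/mol or under has its saddle points at a median of 45%, the other half at 47%: in this class the bonds have come less far at the saddle points of the more downhill steps; this step is of the less downhill half. Its class beside two others computed alike, in the order of their median reaction energies; each gives that median and the median of how far the bonds have come at the saddle points: a 1,3-dipolar cycloaddition of a nitrile sulfide to an alkene, 410 steps: -33.6 kcal/mol, 27%; a [2+2] cycloaddition of two ketenes to a cyclobutane-1,3-dione, 68 steps: -27.8 kcal/mol, 39%; this step's class, 284 steps: -6.2 kcal/mol, 46%. In this step's class the bonds have come within 4 points of the class's median in eight of ten or more of the steps: so much to allow for on a next step of the class; less far the more downhill that next step is. At the more reliable ωB97M-V/def2-TZVP the median reaction energy for the 1,3-dipolar cycloaddition of a nitrile sulfide to an alkene would be about -44 kcal/mol in place of -33.6 kcal/mol.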